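What does "the barrier" of this step mean, and how high is it?

Start with what is drawn: `C[N-:1][N+:6]#[C:5]c1ccccc1.COC[C:8]#[CH:9]>>COC[c:8]1[c:5](-c2ccccc2)[n:6][n:1](C)[cH:9]1`. On the left, N1 carries a methyl group and a formal negative charge, and it is bonded to N6, which carries a formal positive charge. N6 is triply bonded to C5, and C5 bears a phenyl ring. In the second molecule C8 and C9 are joined by a triple bond; C8 carries the methoxymethyl arm and C9 carries a hydrogen.

The step drawn here, read from left to right, is a 1,3-dipolar cycloaddition of a nitrile imine to an alkyne.

Two bonds form, C5-C8 and N1-C9. The product holds a five-membered ring of N1, N6, C5, C8 and C9, with the phenyl ring on C5 and the methoxymethyl arm on C8.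

Now take the view of someone holding only these drawings. The forecaster judged that the methoxymethyl arm would neither activate nor strongly deactivate the alkyne. From the structures one would expect the pair to face a climb above their complex. The forecaster reasoned that the new ring would close on a sextet of electrons, and that the reaction energy should be negative.

Every number for a barrier comes with a convention, and you should fix that convention at the start. The level is ωB97M-V/def2-TZVP//B3LYP-D3(BJ)/def2-SVP in the gas phase, the energies are given in electronic energy and a barrier is counted from the complex of the two partners, unless something else is named. For the saddle point of this step, the calculation finds a 9.4 kcal/mol barrier at ωB97M-V/def2-TZVP//B3LYP-D3(BJ)/def2-SVP in the gas phase, in electronic energy, above the complex of the two partners. The blind forecast of 13.0 kcal/mol for the barrier in electronic energy above the complex of the two partners at ωB97M-V/def2-TZVP//B3LYP-D3(BJ)/def2-SVP in the gas phase was 3.6 kcal/mol too high.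

Now keep the structures fixed and vary the method. Level after level on the same structures (the saddle point and the minima on both sides, from B3LYP-D3(BJ)/def2-SVP), the barrier in electronic energy above the complex of the two partners in the gas phase reads 7.4 kcal/mol at B3LYP-D3(BJ)/def2-SVP, 6.3 kcal/mol at B3LYP-D3(BJ)/6-31G(d), 9.4 kcal/mol at M06-2X/6-31G(d), 11.3 kcal/mol at M06-2X/def2-TZVP and 9.4 kcal/mol at ωB97M-V/def2-TZVP. You can also set each method against the level of the geometry, one at a time. From B3LYP-D3(BJ)/def2-SVP to B3LYP-D3(BJ)/6-31G(d)//B3LYP-D3(BJ)/def2-SVP the barrier, counted from the complex of the two partners, falls by 1.1 kcal/mol; both barriers are in electronic energy in the gas phase. Swap the functional and keep that basis set, and the second shift appears. From B3LYP-D3(BJ)/def2-SVP to M06-2X/6-31G(d)//B3LYP-D3(BJ)/def2-SVP the barrier, counted from the complex of the two partners, rises by 2.0 kcal/mol; both barriers are in electronic energy in the gas phase. The third shift has the same starting point. From B3LYP-D3(BJ)/def2-SVP to M06-2X/def2-TZVP//B3LYP-D3(BJ)/def2-SVP the barrier, counted from the complex of the two partners, rises by 3.9 kcal/mol; both barriers are in electronic energy in the gas phase.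

One thing remains to vary: the surroundings, through continuum models. Two models were tried for each of two solvents. Take the first solvent. Going from the gas phase to a conductor-like polarizable continuum model of acetonitrile at B3LYP-D3(BJ)/def2-SVP, in electronic energy, moves the barrier, counted from the complex of the two partners, by 0.5 kcal/mol: the two values count as about the same. Its second model comes next. Going from the gas phase to the SMD (solvation model based on density) continuum model of acetonitrile at B3LYP-D3(BJ)/def2-SVP, in electronic energy, moves the barrier, counted from the complex of the two partners, by 0.5 kcal/mol: the two values count as about the same. Now the other solvent. Going from the gas phase to a conductor-like polarizable continuum model of toluene at B3LYP-D3(BJ)/def2-SVP, in electronic energy, moves the barrier, counted from the complex of the two partners, by 0.3 kcal/mol: the two values count as about the same. And its second model. Going from the gas phase to the SMD (solvation model based on density) continuum model of toluene at B3LYP-D3(BJ)/def2-SVP, in electronic energy, moves the barrier, counted from the complex of the two partners, by 0.4 kcal/mol: the two values count as about the same.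

That leaves the question of where the step leads. The step has a -110.5 kcal/mol reaction energy at ωB97M-V/def2-TZVP//B3LYP-D3(BJ)/def2-SVP in the gas phase, in electronic energy, between the minima at the two ends of the path. The same path shows a -107.6 kcal/mol reaction energy at B3LYP-D3(BJ)/def2-SVP in the gas phase, in electronic energy, between the minima at the two ends of the path. On the energy of the whole step, the blind forecast of -72.0 kcal/mol for the reaction energy in electronic energy between the minima at the two ends of the path at ωB97M-V/def2-TZVP//B3LYP-D3(BJ)/def2-SVP in the gas phase was 38.5 kcal/mol too high.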